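What does the transition state look like for `CN(C)C(=O)[CH:3]=[N+:8]=[N-:5].COCC[C:6]#[CH:1]>>COCC[C:6]1=[CH:1][C@@H:3](C(=O)N(C)C)[N:8]=[N:5]1`, and how high is the barrier?

The forecaster thought of a single transition state in which C3 and N5 would add across the triple bond. The step drawn here, read from left to right, is a 1,3-dipolar cycloaddition of a diazo compound to an alkyne. Partner A is `CN(C)C(=O)[CH:3]=[N+:8]=[N-:5]`, which bears C3, N5 and N8, and partner B is `[CH:1]#[C:6]CCOC`, which bears C1 and C6. Before going further, read the drawing with care. C3 carries the dimethylamide group, C1 is the terminal alkyne carbon, and C6 carries the chain with the ether. C3-C1 and N5-C6 are the two bonds that form, and they close a five-membered ring in the product.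

Now follow the forecaster's reasoning. It reasoned that spending two pi bonds to make two sigma bonds would release energy, and that the transition state should sit early. The forecaster reasoned that the dimethylamide group would pull electron density from C3 and lower the orbitals of partner A. It expected the filled pi orbital of partner B to feed the empty orbital of partner A, whose largest lobe should lie on C3. It expected the terminal carbon C1 to be the more nucleophilic end, so C3-C1 should be the short forming bond while N5-C6 should stay long. The forecaster judged this diazo compound and unactivated alkyne to be a moderately sluggish pair, and it guessed the barrier above the weakly bound complex on that ground.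

With that reasoning laid out, we can open the calculation. The first thing to ask is how the path is built. The path runs in one stage, and its saddle point has a single imaginary frequency of 501i cm-1.

Take the two forming bonds in turn. The optimised structure has C3-C1 at 2.21 Å at the transition state. The forecast of 2.25 Å for C3-C1 came out 0.04 Å too long, which counts as a hit. Now for the second new bond, between N5 and C6. The same structure has N5-C6 at 2.28 Å. The forecast of 2.65 Å for N5-C6 came out 0.37 Å too long. To see what these bonds become, look at the product, which has C3-C1 at 1.49 Å at the product end of the path and N5-C6 at 1.43 Å.

How far along the path is the saddle point, then? We need bond orders for that. The bond orders are of Wiberg's kind, in the IAO basis and the charges are IAO charges, at B3LYP-D3(BJ)/def2-SVP. The bond order of C3-C1 at the transition state, 0.31, and that of N5-C6, 0.26, are about the same. Inside the partners, the same structure has a bond order of 1.27 for C3-N8 at the transition state, a bond order of 2.54 for C1-C6 and a bond order of 2.26 for N8-N5. Set each forming bond against its full change. C3-C1 stands at 30% of its change in bond order, and N5-C6 stands at 24% of its change in bond order. The two forming bonds have made 27% of their change in bond order on average, and the structure has a synchronicity of 0.89 at the transition state. The blind forecast that the transition state would be early holds: the saddle point is early.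

Energy comes last. Here the level is ωB97M-V/def2-TZVP//B3LYP-D3(BJ)/def2-SVP in the gas phase, energies are told in enthalpy and a barrier is measured from the complex of the two partners, save where something else is named. Over the whole step, the calculation gives a reaction energy of -45.4 kcal/mol at ωB97M-V/def2-TZVP//B3LYP-D3(BJ)/def2-SVP in the gas phase, in enthalpy, between the minima at the two ends of the path.

What does it cost to bend the two partners into their shapes at the saddle point? The electronic distortion energy of partner B at B3LYP-D3(BJ)/def2-SVP in the gas phase, 10.6 kcal/mol, is smaller than that of partner A, 23.9 kcal/mol. The 23.9 kcal/mol of electronic energy to distort partner A, the 10.6 kcal/mol of electronic energy to distort partner B and the electronic interaction energy of -20.4 kcal/mol between them add up to the barrier of 14.1 kcal/mol in electronic energy above the separated molecules at B3LYP-D3(BJ)/def2-SVP in the gas phase.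

Now return to the question you asked. Counted from the complex, the climb in enthalpy comes out as a barrier of 23.0 kcal/mol at ωB97M-V/def2-TZVP//B3LYP-D3(BJ)/def2-SVP in the gas phase, in enthalpy, above the complex of the two partners. The blind forecast of 20.0 kcal/mol for the barrier in enthalpy above the complex of the two partners at ωB97M-V/def2-TZVP//B3LYP-D3(BJ)/def2-SVP in the gas phase came out 3.0 kcal/mol too low.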